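Which bonds have to be made and broken in `CC(C)C[C:8]#[N+:1][CH-:3][C:7](C#N)=[CH2:6]>>CC(C)C[C:8]1=[N:1][CH:3]=[C:7](C#N)[CH2:6]1`?

As drawn, from left to right, this step is a 1,5-electrocyclisation of a C-vinyl nitrile ylide.

C8-C6 is the one bond that forms, and no pair of bonded atoms comes apart. C3-C7 rises to a double bond and C7-C6 drops to a single bond. C8-N1, a triple bond in the open-chain ylide, is a double bond in the product.

What stands at the reacting atoms? In the ylide, N1 carries the formal positive charge. C3, bonded to it, carries the formal negative charge and one hydrogen. C8 bears the isobutyl group, C7 bears the cyano group, and C6 is a methylene end.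

What is new in the product? A five-membered ring closes through C8-C6, and neither N1 nor C3 now carries a formal charge. C6 is the ring methylene between C7 and C8, and N1 is an imine nitrogen.

The geometries come from B3LYP-D3(BJ)/def2-SVP; the barriers, electronic energies in the gas phase, count from the reactant at its lowest located minimum.

The barrier of this step: 13.4 kcal/mol at B3LYP-D3(BJ)/def2-SVP; 10.1 kcal/mol at ωB97M-V/def2-TZVP; the move, -3.3 kcal/mol.

The 145 steps of its class computed alike show -2.7 kcal/mol in the median for that change, eight of ten between -3.6 kcal/mol and -2.0 kcal/mol: this step lies inside that span.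

What carries over to a next step computed alike is the barrier at B3LYP-D3(BJ)/def2-SVP plus the class's median, with an allowance of 0.9 kcal/mol, as an estimate of the barrier at ωB97M-V/def2-TZVP: no fewer than eight of ten counted steps lay within the allowance.

Taken as it is, this step's barrier at B3LYP-D3(BJ)/def2-SVP misses the one at ωB97M-V/def2-TZVP by 3.3 kcal/mol; the sum comes to 10.7 kcal/mol with the median, 0.6 kcal/mol away: within the allowance.

None of the 145 steps counted is this step.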